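`c1ccc([C:2]#[N+:4][S-:6])cc1.COC[C:1]#[CH:3]`

What does replacing the methoxymethyl group on C1 by a chloro group do to the barrier and to the transition state of this ring formation?

Both reactions start from the same molecule, `[S-:6][N+:4]#[C:2]c1ccccc1`, which meets a terminal alkyne, and in both the same two bonds form: C2-C3 and S6-C1. The methoxymethyl reaction is drawn as `c1ccc([C:2]#[N+:4][S-:6])cc1.COC[C:1]#[CH:3]>>COC[c:1]1[s:6][n:4][c:2](-c2ccccc2)[cH:3]1`, and the chloro reaction as `c1ccc([C:2]#[N+:4][S-:6])cc1.Cl[C:1]#[CH:3]>>Cl[c:1]1[s:6][n:4][c:2](-c2ccccc2)[cH:3]1`. S6 and N4 stay bonded to each other, C2 keeps its phenyl ring, and C3 keeps its hydrogen in both. The product of each reaction is drawn with a five-membered ring.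

The one change sits on C1, directly on an atom that gains a new bond. C3, next to C1, is the atom that bonds to C2. What does the change do to the barrier? Does the bond at C1 respond at the transition state, and does the bond at C3? Where does the step end?

Unless something else is named, an energy here is an electronic energy at ωB97M-V/def2-TZVP on geometries from B3LYP-D3(BJ)/def2-SVP in the gas phase and a barrier is counted from the separated molecules. In the calculation, going from the methoxymethyl member to the chloro member raises the barrier in electronic energy above the separated molecules at ωB97M-V/def2-TZVP//B3LYP-D3(BJ)/def2-SVP in the gas phase by 3.0 kcal/mol, from 9.3 kcal/mol to 12.3 kcal/mol.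

Now the two transition states. Bond orders are Wiberg bond orders in the IAO basis and charges are IAO charges, at B3LYP-D3(BJ)/def2-SVP. The optimised structures have C2-C3 at 2.27 Å and S6-C1 at 2.79 Å at the transition state of the methoxymethyl member, and C2-C3 at 2.32 Å and S6-C1 at 2.76 Å at the transition state of the chloro member. Start with the bond at the carbon bearing the group: the two members are about the same in the S6-C1 distance, the charge on C2 and the charge on C3, all at the transition state. Then comes the bond at the carbon bearing hydrogen: C2-C3 at the transition state of the methoxymethyl member, 2.27 Å, is shorter than that bond at the transition state of the chloro member, 2.32 Å. How evenly do the two bonds change in the chloro member? There, at the transition state of the chloro member, C2-C3 and S6-C1 are about equally far along. Where do the saddle points stand on the path? The calculation finds that the transition state is early in both members. At the carbon that carries the group, the charge on C1 at the transition state of the chloro member, -0.10 e, is more negative than that at the transition state of the methoxymethyl member, -0.03 e.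

Now the end of the step: the reaction energy in electronic energy between the separate, relaxed molecules of the two sides at ωB97M-V/def2-TZVP//B3LYP-D3(BJ)/def2-SVP in the gas phase for the chloro member, -90.4 kcal/mol, is lower than that for the methoxymethyl member, -87.4 kcal/mol. Finally, a second pair of barrier values: the barrier in electronic energy above the separated molecules at B3LYP-D3(BJ)/def2-SVP in the gas phase for the methoxymethyl member, 5.3 kcal/mol, is lower than that for the chloro member, 8.6 kcal/mol.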